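`[Pd+:4]<-1([CH2:3][CH2:6]c2oc(c(CCCC)cc2)=O)<-[n:5]2ccccc2-c2[n:2]1cccc2`

A: The organic partner is a pyranone ring carried on C6, and C6 is bonded to C3, which sits on Pd4. The ring oxygen stands next to the ring carbon bonded to C6, and a butyl chain stands next to the ring carbonyl.

B: Show me the step.

A: Here it is. `[Pd+:4]<-1([CH2:3][CH2:6]c2oc(c(CCCC)cc2)=O)<-[n:5]2ccccc2-c2[n:2]1cccc2>>[PdH+:4]<-1<-2(<-[n:2]3ccccc3-c3cccc[n:5]23)<-[CH2:3]=[CH:6]1c1ccc(CCCC)c(=O)o1`

B: What kind of step is this?

A: What happens here is the loss of a beta hydrogen from a cationic palladium alkyl to the metal.

B: Where do the numbers come from?

A: Behind both geometries and energies stands OrbMol v2, which is a neural network potential.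

B: What sits on the metal?

A: The ligands on Pd4 at the start include bipyridine. The whole is a singly charged cation, treated without a counterion. An arrow shows a ligand atom that lends electrons to the metal, and neighbouring carbons with arrows are held side-on as one unit. As drawn, Pd4-H6 forms, and C6-H6 breaks; C6 joins Pd4 as part of the bound alkene.

B: What does the drawing leave out?

A: At the start H6 and C6 are held by Pd4 in an agostic contact, which the drawing leaves out. At the start C3 stands across Pd4 from N5, at the end the former H6 from N2, and no rearranged form was examined.

B: A forecaster was given the drawing, the type of step and a note on the start, and no number. It took the start to be a side-on hold already, with C6-H6 leaning into the vacant site of the cationic metal, stretched and partly handed over, so little remained but to move H6 fully onto Pd4 and the barrier had to be small. It judged the bipyridine a rigid chelate that neither crowded the site nor strongly stabilised either form. It reasoned that the electron-withdrawing pyranone ring weakened the agostic start a little and conjugated with the developing alkene, though the alkene was a weaker donor to the cation and gave back part of that gain. It dismissed the butyl chain as too remote to matter. With both alkene carbons staying on the metal, it saw no ligand lost and only a small rotation needed. It therefore placed the product slightly uphill and the transition state late, with Pd4-H6 nearly formed and C6-H6 largely broken.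

A: OrbMol v2 aims to copy ωB97M-V/def2-TZVPD; a small network trained at this level on like steps corrected the electronic energies.

B: What came out for the energies?

A: The measure is gas-phase electronic energy, from the starting minimum. The computation yields a barrier of 3.8 kcal/mol. One starting conformer underlies the barrier. The guess of 5.0 kcal/mol for the barrier came out 1.2 kcal/mol too high. The step ends 4.1 kcal/mol below its start. On end minus start the forecaster said 2.0 kcal/mol, which is 6.1 kcal/mol too high. The electronic energies hold no zero-point energy, while a hydrogen moves in this step.

B: And the geometries?

A: In the reactant form C6-H6 is 1.25 Å, at the transition state 1.69 Å. The forecast of 1.50 Å for C6-H6 in the transition structure lay 0.19 Å too short. Pd4-H6 is 1.54 Å at the saddle point and 1.51 Å in the product form. On Pd4-H6 at the transition state the forecaster said 1.57 Å, which is 0.03 Å too long. Pd4-C6 is 2.25 Å in the reactant form and 2.20 Å at the saddle point. At the saddle point Pd4-C3 reads 2.08 Å; it is 1.99 Å in the reactant form and 2.20 Å in the product form. C3-C6 comes to 1.41 Å in the transition state, against 1.47 Å in the reactant form and 1.37 Å in the product form. Pd4-N2 is 2.07 Å in the reactant form, 2.14 Å at the saddle point and 2.19 Å in the product form. In the reactant form Pd4-N5 is 2.13 Å, at the transition state 2.10 Å, in the product form 2.07 Å. The angle N5-Pd4-H6 is 98° at the transition state and 92° in the product form.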